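Ethyl against bromo, one position changed. The furan `CC[c:5]1[cH:8][cH:7][cH:6]o1` carries an ethyl group on C5, and `Br[c:5]1[cH:8][cH:7][cH:6]o1` carries a bromine there. The partner in both is the enal `C/[CH:2]=[CH:4]/C=O`, with a methyl group on C2 and the aldehyde group on C4. Two bonds form, C5-C4 and C6-C2, so the varied group stands directly on a reacting atom. C5 and C6 flank the ring oxygen, and C6 carries a hydrogen in both furans. At the transition state the reacting atoms form a ring of six atoms, and in both members the approach is exo, with the aldehyde carbonyl group s-cis to the C2-C4 double bond.

The forecaster reasoned that the aldehyde group makes this a normal pairing, with the furan donating into the enal. An ethyl group should enrich the ring as a mild donor, and that should make C5-C4 easier to reach. Bromine should pull density out of the ring on balance, and the bromofuran should be a poorer diene with its transition state higher above the reactants. The extra size of ethyl next to C4 should take back part of that electronic advantage. The forecaster concluded that the cancellation would be incomplete, and it expected the ethyl member to have the lower barrier by a margin it named.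

For the energies, unless something else is named, an energy here is an electronic energy at ωB97M-V/def2-TZVP on geometries from B3LYP-D3(BJ)/def2-SVP in the gas phase, and a barrier is counted from the separated molecules. The blind forecast that the ethyl member would have the lower barrier holds: the barrier in electronic energy above the separated molecules at ωB97M-V/def2-TZVP//B3LYP-D3(BJ)/def2-SVP in the gas phase for the ethyl member, 20.2 kcal/mol, is lower than that for the bromo member, 22.4 kcal/mol. As to the margin, the blind forecast of 1.5 kcal/mol for the gap by which the ethyl member would lie below the other, both barriers taken in electronic energy above the separated molecules at ωB97M-V/def2-TZVP//B3LYP-D3(BJ)/def2-SVP in the gas phase, came out 0.7 kcal/mol too small, which counts as a hit. Going from ethyl to bromo, the barrier in electronic energy above the separated molecules at ωB97M-V/def2-TZVP//B3LYP-D3(BJ)/def2-SVP in the gas phase of the bromo member lies 2.2 kcal/mol above that of the ethyl member.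

Now the two transition states. The varied group stands on C5. The bond to ask about next is C5-C4, and in the optimised structures C5-C4 at the transition state of the ethyl member, 2.55 Å, is longer than that bond at the transition state of the bromo member, 2.44 Å. The other forming bond is C6-C2, at the carbon with the hydrogen. For this one, C6-C2 at the transition state of the ethyl member, 1.86 Å, is shorter than that bond at the transition state of the bromo member, 1.91 Å. Within each member, C5-C4 at the transition state of the ethyl member, 2.55 Å, is longer than C6-C2, 1.86 Å, and C5-C4 at the transition state of the bromo member, 2.44 Å, is longer than C6-C2, 1.91 Å.

On how far the bonds have come, the bond orders are of Wiberg's kind, in the IAO basis, at B3LYP-D3(BJ)/def2-SVP. Counted that way, at the transition state of the ethyl member, C6-C2 is further along than C5-C4, and at the transition state of the bromo member, C5-C4 is less advanced than C6-C2. For the two forming bonds as a pair, the mean share of their change in bond order that the two forming bonds have made at the transition state of the ethyl member, 43%, and that at the transition state of the bromo member, 43%, are about the same. On how evenly they change, the synchronicity at the transition state of the bromo member, 0.66, is larger than that at the transition state of the ethyl member, 0.57. As for the place on the path, the transition state is central in both members.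

Then where the step ends: the reaction energy in electronic energy between the separate, relaxed molecules of the two sides at ωB97M-V/def2-TZVP//B3LYP-D3(BJ)/def2-SVP in the gas phase for the ethyl member, -10.6 kcal/mol, is higher than that for the bromo member, -13.0 kcal/mol. The method used for the geometries has its own pair of barriers, and the barrier in electronic energy above the separated molecules at B3LYP-D3(BJ)/def2-SVP in the gas phase for the ethyl member, 15.5 kcal/mol, is lower than that for the bromo member, 17.9 kcal/mol.

And does the C5-C4 distance at the transition state go with the barrier here?

In this pair the lower barrier in electronic energy above the separated molecules at ωB97M-V/def2-TZVP//B3LYP-D3(BJ)/def2-SVP in the gas phase goes with the longer C5-C4 distance at the transition state.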